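What does the step below cost, and which bonds have to change for it? Here it is as drawn: `Cc1ccccc1SCN(C1=CC(=O)c2ccccc2C1=O)[C:7](=[O:5])[O:4][C:8](C)(C)[CH3:6]>>Cc1ccccc1SCN(C1=CC(=O)c2ccccc2C1=O)[C:7]([OH:5])=[O:4].C[C:8](C)=[CH2:6]`. This is a loss of isobutene from a tert-butyl carbamate.

Read the two sides before trusting any number. In the reactant, O4 links C7 to C8, O5 is the carbonyl oxygen on C7, and C6 is one of three methyl carbons on C8, with H6 among its hydrogens. The nitrogen on C7 carries a methylene bound to sulfur and a ring with two carbonyl groups. In the products, the former H6 sits on O5, and C8 and C6 belong to the isobutene. So one bond forms, O5-H6, and two break, O4-C8 and C6-H6. Three remaining bonds change as well: C7-O5 becomes single, C7-O4 turns into a double bond, and C8-C6 becomes a double bond.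

What has to be known next? A distance at the saddle point says nothing alone, so what are the reference lengths? The reactant has O4-C8 of length 1.47 Å at the path's start and a C6-H6 distance of 1.09 Å at the path's reactant end. The product has O5-H6 of length 0.98 Å at the path's product end. And how do the three bonds stand at the saddle point? The calculation places O5-H6 at 1.41 Å and O4-C8 at 2.22 Å and C6-H6 at 1.25 Å at the transition state.

How much bonding do those distances leave? For that question, GFN2-xTB provided the Wiberg bond orders. These distances come with a bond order of 0.27 for O5-H6 at the saddle point, a bond order of 0.17 for O4-C8 and a bond order of 0.54 for C6-H6. What of the three remaining bonds? The computed structure shows a bond order of 1.35 for C7-O5, a bond order of 1.48 for C7-O4 and a bond order of 1.37 for C8-C6.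

Only now can the cost be asked for. Before any figure, note that the measure is gas-phase electronic energy, from the path's first minimum. Both geometries and energies were taken from the neural network potential OrbMol v2. The potential was trained to match ωB97M-V with def2-TZVPD. Each electronic energy carries a correction from a small network trained on similar steps at the potential's target DFT level. How high is the step, then? The calculation finds a 40.0 kcal/mol barrier. And where does the step finish? It closes with a 12.1 kcal/mol reaction energy between the two end minima, where the products remain together as one complex. A single starting conformer underlies the barrier. The electronic energies hold no zero-point energy, while a hydrogen moves in this step.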